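`CC(C)(C)[CH:4]=[CH2:9].C[C:3](=[O:2])[O:6][OH:5]`

Note to self, read the drawing carefully. C4 of the alkene carries one hydrogen and a tert-butyl group, so a quaternary carbon stands right next to it, while C9 is a plain methylene end with two hydrogens. On the peracid, peracetic acid, C3 carries a methyl group and is double-bonded to O2; its single bond goes to O6, O6 is bonded to O5, and O5 ends the chain with H5. The whole step: `CC(C)(C)[CH:4]=[CH2:9].C[C:3](=[O:2])[O:6][OH:5]>>CC(C)(C)[C@@H:4]1[CH2:9][O:5]1.C[C:3]([OH:2])=[O:6]`. As drawn, from left to right, this step is an epoxidation of an alkene by a peracid (the Prilezhaev reaction).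

Start at O5, the outer oxygen of the peroxy chain. C9-O5 forms and C4-O5 forms, and O5-O6 breaks, so O5 leaves the peracid and ends up on the alkene carbons. Between those two carbons, C9-C4 drops to a single bond. O5 also gives up its hydrogen: O5-H5 breaks and H5-O2 forms, so H5 lands on the carbonyl oxygen of the peracid. At C3 the two oxygens swap jobs: C3-O2 drops to a single bond and O6-C3 rises to a double bond. The methyl group on C3 and the tert-butyl group on C4 stay as drawn, with no bond inside either changing. New on the alkene side is the ring of `CC(C)(C)[C@@H:4]1[CH2:9][O:5]1`: three atoms, C4, C9 and O5, with C4 still holding its tert-butyl group and its hydrogen, drawn with one defined configuration. The other product is acetic acid, `CC(=O)O`.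

Geometries from B3LYP-D3(BJ)/def2-SVP; on them electronic energies in the gas phase, barriers from the separated molecules. 10.8 kcal/mol at B3LYP-D3(BJ)/def2-SVP, 22.8 kcal/mol at ωB97M-V/def2-TZVP: this step's barrier moves by +12.0 kcal/mol between the two. Of its class 149 steps are computed alike: for them that move has a median of +12.4 kcal/mol, and eight of ten lie between +10.9 kcal/mol and +13.4 kcal/mol: this step lies inside that span. What to allow for on a next step of this class computed alike: 1.5 kcal/mol around the barrier at B3LYP-D3(BJ)/def2-SVP with the class's median added, as in eight of ten or more of these steps. Held against this step: the sum, 23.2 kcal/mol, lies 0.4 kcal/mol from the barrier at ωB97M-V/def2-TZVP, 22.8 kcal/mol: inside the allowance.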